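I start with what is drawn. The reactant is `C[C:8](C)=[CH:2][N:1]=[CH2:6]`. C8 carries two methyl groups and is doubly bonded to C2. C2 bears one hydrogen and is singly bonded to N1. N1 is doubly bonded to C6, a methylene end with nothing else on it. That is a chain of four reacting atoms, C8, C2, N1, C6, with a double bond at each end.

The product is `C[C:8]1(C)[CH2:6][N:1]=[CH:2]1`. I compare the two drawings. C8-C6 forms, and that closes a ring of four atoms. C8-C2 drops to a single bond. C2-N1 rises to a double bond. C6-N1 drops to a single bond. One new bond, three bonds that shift. The two methyl groups stay on C8, which now has four carbon neighbours.

What would one expect from the structures alone? The forecaster reasoned that the two chain ends would join through one cyclic arrangement, and it reasoned that no intermediate could lie on the way. The forecaster judged the ring product to lie above the open chain in energy, so the saddle point should look like the product. The forecaster thought that a cyclic array of four electrons would give little stabilisation at the top, and it reasoned that the nitrogen lone pair would stay outside the cycle. The methyl groups were expected to change the cost only slightly.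

Now I walk the path. I need my conventions fixed: barriers are counted from the minimum at the reactant end of the path; unless something else is named they are given in electronic energy, in the gas phase, at B3LYP-D3(BJ)/def2-SVP. Also, by bond order is meant the Wiberg bond order in the IAO basis.

I watch the gap between the two chain ends, C8 and C6. The calculation gives this stop on the way up: 25% into the stretch of the path in which the bonds change, the electronic energy at B3LYP-D3(BJ)/def2-SVP in the gas phase stands at 34.5 kcal/mol above the minimum at the reactant end of the path; C8-C6 is 2.38 Å long (bond order 0.24).

Where is the top? The calculation finds that the transition state lies at 52% of the stretch of the path in which the bonds change. On the position: the blind forecast that the transition state would be late does not hold: judged by how far the bond changes have come, the transition state is central.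

How high is the top? The calculation gives a 43.6 kcal/mol barrier in electronic energy above the minimum at the reactant end of the path at B3LYP-D3(BJ)/def2-SVP in the gas phase. Beside it stands a 42.8 kcal/mol barrier in electronic energy above the minimum at the reactant end of the path at ωB97M-V/def2-TZVP//B3LYP-D3(BJ)/def2-SVP in the gas phase. On the height: the blind forecast of 46.0 kcal/mol for the barrier in electronic energy above the minimum at the reactant end of the path at B3LYP-D3(BJ)/def2-SVP in the gas phase came out 2.4 kcal/mol too high.

I go over the top and look at the same two carbons again, near the product end. There the calculation finds that 95% into the stretch of the path in which the bonds change, the electronic energy at B3LYP-D3(BJ)/def2-SVP in the gas phase stands at 24.0 kcal/mol above the minimum at the reactant end of the path; C8-C6 is 1.77 Å long (bond order 0.90).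

One question is left, the shape of the path as a whole: the blind forecast that the path would run in one stage holds: the path runs in one stage.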